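`C[C:6](=[O:4])[C@H:9](c1ccco1)[SiH:8](C)C>>C/[C:6]([O:4][SiH:8](C)C)=[CH:9]/c1ccco1`

`C[C:6](=[O:4])[C@H:9](c1ccoc1)[SiH:8](C)C>>C/[C:6]([O:4][SiH:8](C)C)=[CH:9]/c1ccoc1`

Taken from left to right as drawn, the one reaction is a 1,3-shift of a silyl group from carbon to oxygen and so is the other.

The 2-furyl member and the 3-furyl member share the same reacting core. On the left-hand side of each stands a methyl ketone: C6 is the carbonyl carbon, double-bonded to O4, and its neighbour C9 carries one hydrogen, a furan ring and a dimethylsilyl group attached through Si8. On the right-hand side of each stands a silyl enol ether. For both reactions, the drawn changes are these: the Si8-O4 bond forms and the Si8-C9 bond breaks, C6-O4 drops to a single bond, and C9-C6 rises to a double bond. The one group that differs is the furyl group, a five-membered ring joined to C9 on both sides of each reaction. It therefore sits directly on an atom whose bonds change, and next to C6. In the 2-furyl member, the ring carbon bonded to C9 is itself bonded to the ring oxygen. In the 3-furyl member, one ring carbon stands between those two atoms. That ring oxygen lies further off from the reacting atoms.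

A reaction energy is, for both members, the difference between the reactant and the product, each at its lowest located minimum, left-hand side subtracted from right-hand side; in the solvent model no structure is relaxed again: reactants and products stand as optimised in the gas phase; the reaction energies compared are electronic ones, from the single level B3LYP-D3(BJ)/def2-SVP; lower means more negative or less positive, and a lower member is named only where the two differ by more than 1.0 kcal/mol.

In the gas phase, -12.3 kcal/mol is computed as the reaction energy of the 2-furyl member, -11.3 kcal/mol as that of the 3-furyl member: too close to call, the difference being 1.0 kcal/mol.

Taken in a conductor-like polarizable continuum model of toluene, the reaction energy is -11.7 kcal/mol in the 2-furyl member's case and -10.5 kcal/mol in the 3-furyl member's; the 2-furyl member's reaction energy is the lower of the two, by 1.2 kcal/mol.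

The difference, the 3-furyl member's reaction energy less the 2-furyl member's, is itself a reaction energy: that of a formal exchange, the 3-furyl member's reaction run forwards and the 2-furyl member's run backwards.

As the medium changes, the 2-furyl member's reaction energy shifts by +0.6 kcal/mol, the 3-furyl member's by +0.8 kcal/mol: the difference goes from +1.0 kcal/mol to +1.2 kcal/mol, a change of 0.2 kcal/mol.

From 185 reactions of this class 196 pairs were formed and counted: the median shift of a reaction energy is 1.0 kcal/mol in size, the median change of a difference 0.2 kcal/mol; eight in ten differences change by 0.4 kcal/mol or less; 145 pairs can be ranked in the gas phase, and in the conductor-like model of toluene the ranking is unchanged in 143, reversed in none and lost, as too close, in 2; this pair was itself counted.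

On a further pair from this class, the difference in the gas phase is kept as the estimate in the conductor-like model of toluene, with 0.4 kcal/mol either way covering eight cases out of ten; the lower member stays the lower in 143 of 145 pairs that can be ranked; one reaction energy alone shifts by 1.0 kcal/mol in the median, at least double the 0.2 kcal/mol of a difference; the 0.4 kcal/mol reflects how the differences scatter, not how accurate the continuum model is.

Held against that rule, this pair's difference changes by 0.2 kcal/mol, within the rule's 0.4 kcal/mol; in the gas phase no lower member can be named, while in the conductor-like model of toluene the 2-furyl member lies lower.

How often such an estimate holds was counted on some computed cases of the class; for further cases it may hold less often.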